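`CC(=O)[C:1](C)=[N+:8]=[N-:9].Cl[C:2]#[CH:5]`

Five atoms make up the ring in which the bonds change at the saddle point: C1, N8 and N9 of the diazo compound `CC(=O)[C:1](C)=[N+:8]=[N-:9]`, and C2 and C5 of the chloroalkyne `Cl[C:2]#[CH:5]`. C1 carries a methyl group and an acetyl group; C2 carries the chlorine, and C5 a hydrogen. Two new bonds appear in the same step: C1-C2 forms, and N9-C5 forms. Within the ring, C1-N8 drops to a single bond, and the triple bond C2-C5 is drawn as a double bond in the product `CC(=O)[C@:1]1(C)[N:8]=[N:9][CH:5]=[C:2]1Cl`, a five-membered heterocycle in which C1 has become a stereocentre bearing four different neighbours. Written out with its labels, the whole change is `CC(=O)[C:1](C)=[N+:8]=[N-:9].Cl[C:2]#[CH:5]>>CC(=O)[C@:1]1(C)[N:8]=[N:9][CH:5]=[C:2]1Cl`.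

The saddle point and the minima on both sides were optimised at B3LYP-D3(BJ)/def2-SVP in the gas phase; every other level enters as a single point on those geometries. Two questions remain open for this case. By how much does the barrier differ when another level is applied to the same set of structures? And what values result?

A convention is needed before any energy is quoted: barriers are counted from the separated molecules; unless something else is named they are given in electronic energy, in the gas phase, at B3LYP-D3(BJ)/def2-SVP.

The shifts are taken in the order of the level names, beginning with the variants of the geometry's own method. In electronic energy in the gas phase, the change from B3LYP-D3(BJ)/def2-SVP to B3LYP/6-31G(d)//B3LYP-D3(BJ)/def2-SVP raises the barrier, counted from the separated molecules, by 6.8 kcal/mol. With the dispersion-corrected form in that basis set, in electronic energy in the gas phase, the change from B3LYP-D3(BJ)/def2-SVP to B3LYP-D3(BJ)/6-31G(d)//B3LYP-D3(BJ)/def2-SVP lowers the barrier, counted from the separated molecules, by 1.3 kcal/mol. In electronic energy in the gas phase, the change from B3LYP-D3(BJ)/def2-SVP to B3LYP-D3(BJ)/def2-TZVP//B3LYP-D3(BJ)/def2-SVP raises the barrier, counted from the separated molecules, by 3.2 kcal/mol. Two further levels complete the set. In electronic energy in the gas phase, the change from B3LYP-D3(BJ)/def2-SVP to M06-2X/6-31G(d)//B3LYP-D3(BJ)/def2-SVP raises the barrier, counted from the separated molecules, by 1.8 kcal/mol. In electronic energy in the gas phase, the change from B3LYP-D3(BJ)/def2-SVP to ωB97X-D/6-311+G(d,p)//B3LYP-D3(BJ)/def2-SVP raises the barrier, counted from the separated molecules, by 4.4 kcal/mol.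

These statements concern this one saddle point and these levels alone. As for the absolute values, on the geometries optimised at B3LYP-D3(BJ)/def2-SVP, the saddle point's and those of the minima on both sides, the barrier in electronic energy above the separated molecules in the gas phase comes to 12.8 kcal/mol at B3LYP-D3(BJ)/def2-SVP, 19.6 kcal/mol at B3LYP/6-31G(d), 11.5 kcal/mol at B3LYP-D3(BJ)/6-31G(d), 16.0 kcal/mol at B3LYP-D3(BJ)/def2-TZVP, 14.6 kcal/mol at M06-2X/6-31G(d) and 17.2 kcal/mol at ωB97X-D/6-311+G(d,p).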